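A carbon shifting across three atoms: that is what the forecaster thought on seeing the structures, and it expected such a shift to be costly.

Let me set the pictures side by side myself. The reactant is `C=[C:8](/[C:4](O)=[N:5]/C)[CH2:1]N`. The product is `C=[C:8]=[C:4](O)[N:5](C)[CH2:1]N`. C1 is the methylene carbon that bears the amino group. In the reactant it is bonded to C8. In the product it is bonded to N5. So C1-C8 breaks and C1-N5 forms. C8, C4 and N5 make a chain of three atoms. With C1 they close a ring of four atoms at the saddle point. In the drawn structures C4-C8 rises to a double bond. C4-N5 drops to a single bond. The hydroxyl group stays on C4, the methyl group stays on N5.

Now the forecaster's reasoning. The forecaster reasoned that a saturated carbon in a four-centre shift would lack good cyclic overlap. It expected the amino group on the migrating carbon to soften the cost by feeding electron density into that carbon. The forecaster pictured a dipolar transition state, with an iminium-like fragment over an anionic one. It thought that the hydroxyl and methyl groups would help the receiving end carry negative charge (probably a mistake in the case of the methyl, which is ordinarily an electron donor). Even so, the forecaster concluded that the barrier would stay costly. On the position, the forecaster judged that the product should be worse off than the reactant. It argued that conjugation would be traded for a cumulated allene, and that a strong carbon-carbon bond would be replaced by a weaker carbon-nitrogen bond. The forecaster inferred that the transition state should therefore be late. It expected the old bond to be stretched a good deal and the new bond to be fairly advanced.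

I turn to the geometry. The calculation gives C1-N5 at 2.43 Å and C1-C8 at 2.68 Å at the transition state. For what follows, by bond order is meant the Wiberg bond order in the IAO basis, by charge the IAO charge, at B3LYP-D3(BJ)/def2-SVP on the data set's geometries. On how much each bond has changed: C1-N5 stands at 20% of its change in bond order at the transition state, and C1-C8 stands at 77% of its change in bond order. I commit to that comparison: at the transition state, C1-N5 is less advanced than C1-C8. For the pair, on average the two forming and breaking bonds stand at 48% of their change in bond order at the transition state. The calculation also gives a synchronicity of 0.42 at the transition state. The charges at the two termini are next: the calculation puts a charge of -0.37 e on C8 at the transition state and a charge of -0.38 e on N5. On the migrating carbon it finds a charge of -0.02 e on C1.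

Now I need energies. A convention comes with them: barriers are counted from the reactant as the data set optimised it on its own; unless something else is named they are given in electronic energy, in the gas phase, at B3LYP-D3/TZVP. Bond orders and charges are ours, at B3LYP-D3(BJ)/def2-SVP on the geometries of the RGD1 data set; the energies are that set's own, at B3LYP-D3/TZVP; the set assigned the saddle point to this reaction with a trained classifier, and it reports no path followed from it at a DFT level. For the climb the calculation gives a barrier in electronic energy at B3LYP-D3/TZVP in the gas phase (above the reactant as the data set optimised it on its own) that comes to 79.9 kcal/mol. Between the two sides it gives a reaction energy in electronic energy at B3LYP-D3/TZVP in the gas phase (between the molecules of the two sides, each as the data set optimised it on its own) that comes to 29.2 kcal/mol. For the way back it gives a 50.8 kcal/mol reverse barrier in electronic energy at B3LYP-D3/TZVP in the gas phase (above the product as the data set optimised it on its own).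

Item by item, then. On the barrier: the blind forecast of 42.0 kcal/mol for the barrier in electronic energy at B3LYP-D3/TZVP in the gas phase (above the reactant as the data set optimised it on its own) lies 37.9 kcal/mol under the calculated value. On the forming bond: the blind forecast of 2.05 Å for C1-N5 at the transition state is 0.38 Å shorter than the calculated value. On the breaking bond: the forecast of 2.15 Å for C1-C8 is 0.53 Å shorter than the calculated value. On the position of the transition state: the blind forecast that the transition state would be late does not hold: the transition state is central.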